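`O=c1o[c:8](-c2ccccc2)[cH:2][cH:6][cH:4]1.CS[C:5]#[CH:7]`

Pyrone step, notes for later. On the pyrone, C8 carries the phenyl group and sits next to the ring oxygen, while C4 sits next to the lactone carbonyl carbon. C2 and C6 each carry a hydrogen and link C8 to C4. On the alkyne, C5 carries the methylthio group and C7 carries a hydrogen. The step as drawn: `O=c1o[c:8](-c2ccccc2)[cH:2][cH:6][cH:4]1.CS[C:5]#[CH:7]>>CS[C:5]1=[CH:7][C@@:8]2(c3ccccc3)OC(=O)[C@@H:4]1[CH:6]=[CH:2]2`. As drawn, from left to right, this step is a Diels-Alder reaction of a 2-pyrone with an alkyne. Two bonds form, C4-C5 and C8-C7, and C4 and C8 become the two bridge carbons of a bicyclic lactone. As drawn, C6-C2 rises to a double bond, while C4-C6 and C2-C8 each drop to a single bond and C5-C7 drops from a triple to a double bond.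

The forecaster reasoned that the pyrone ring would have to give up some delocalization energy. It expected a further cost from the alkyne carbons, which would have to bend from linear toward planar geometry. Both costs should go into the barrier. The forecaster argued that the methylthio group would push electron density onto C7 and make it the nucleophilic end. It reasoned that the ring oxygen and the conjugated carbonyl would make C8 the more electrophilic end. The forecaster concluded that C8-C7 would change before C4-C5. The forecaster assumed that the phenyl group on C8 would blunt this difference. It expected a path in a single stage, with no long-lived intermediate. The transition state should sit midway along the path because bending and lost delocalization would have to be paid for before bonding paid off.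

Barriers are counted from the complex of the two partners; unless something else is named they are given in electronic energy, in the gas phase, at B3LYP-D3(BJ)/def2-SVP. The charges are IAO charges and the bond orders are of Wiberg's kind, in the IAO basis. The pairs to watch are C4 with C5 and C8 with C7: at 4% of the stretch of the path in which the bonds change the electronic energy at B3LYP-D3(BJ)/def2-SVP in the gas phase is 16.4 kcal/mol above the complex of the two partners, with C4-C5 at 2.68 Å (bond order 0.05), C8-C7 at 2.49 Å (0.07).

Where does the transition state lie? The transition state lies at 40% of the stretch of the path in which the bonds change. The blind forecast that the transition state would be central does not hold: judged by how far the bond changes have come, the transition state is early. The calculation puts the climb to it at a 28.1 kcal/mol barrier in electronic energy above the complex of the two partners at B3LYP-D3(BJ)/def2-SVP in the gas phase. Beside it stands a 30.0 kcal/mol barrier in electronic energy above the complex of the two partners at ωB97M-V/def2-TZVP//B3LYP-D3(BJ)/def2-SVP in the gas phase. The blind forecast of 27.0 kcal/mol for the barrier in electronic energy above the complex of the two partners at B3LYP-D3(BJ)/def2-SVP in the gas phase lies 1.1 kcal/mol under the calculated value and counts as a hit.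

Do C8-C7 and C4-C5 change together or one after the other? C8-C7 reaches half of its change at 47% of the stretch of the path in which the bonds change. C4-C5 reaches half of its change at 54% of that stretch. The blind forecast that C8-C7 would change before C4-C5 along the path has the numbers leaning its way: they put C8-C7 ahead, though not by enough on every measure for a firm call. As for the shape of the path, the forecast that the path would run in one stage holds: the path has a single stage.

Then come C4-C5 and C8-C7 once more: at 51% of the stretch of the path in which the bonds change the electronic energy at B3LYP-D3(BJ)/def2-SVP in the gas phase is 26.1 kcal/mol above the complex of the two partners, with C4-C5 at 2.19 Å (bond order 0.44), C8-C7 at 2.04 Å (0.54). The point at 51% of that stretch is not the path's end: its energy stands 49.7 kcal/mol above the minimum at the product end of the path. The step comes with a -23.6 kcal/mol reaction energy in electronic energy between the minima at the two ends of the path at B3LYP-D3(BJ)/def2-SVP in the gas phase.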